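The bonds to be made and broken, named by their atom labels, are read from the reaction as drawn: `[H]/N=[C:3](\C/[N:8]=[C:5](/C)N)[NH2:2]>>[H]/N=[C:3]1\C[N:8]1[C:5](C)(N)[NH2:2]`. What is called its class here: steps of two public data sets, computed anew, whose bonds form, break and change in order between the same elements and in the same pattern as this one's. Two bonds form, C5-N2 and C3-N8. One bond breaks, C3-N2. The bond C5-N8 drops to a single bond. One molecule enters the step and one leaves it, built from the same atoms, and every hydrogen stays on the atom that carries it as drawn.

The reactant is an open chain with no ring and no formal charge: two amidine units joined through a methylene group, whose carbon is bonded to C3 on one side and to N8 on the other. C3 carries three substituents: an imino group, drawn with its hydrogen on nitrogen and joined to C3 by the double bond; the amino nitrogen N2 with its two hydrogens; and the methylene carbon. N8 belongs to the second unit, with a single bond to the methylene carbon and a double bond to C5. C5 bears a methyl group and an amino group of its own, which is unlabelled and has no bond on the list of changes.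

At the saddle point the reacting atoms C3, N2, C5 and N8 form a ring of four atoms.

The product holds a new three-membered ring made of C3, the methylene carbon and N8. C3 now bears the imino group outside that ring, N8 bears C5 through a single bond, and C5 is a saturated carbon with the methyl group and two amino groups, one of them N2.

Electronic energies in the gas phase, barriers from the minimum at the reactant end of the path; both levels on geometries from B3LYP-D3(BJ)/def2-SVP. 81.2 kcal/mol at M06-2X/def2-TZVP, 80.6 kcal/mol at ωB97M-V/def2-TZVP: this step's barrier moves by -0.6 kcal/mol between the two. Of its class 101 steps are computed alike: for them that move has a median of -0.8 kcal/mol, and eight of ten lie between -1.9 kcal/mol and +0.4 kcal/mol: this step lies inside that span. In eight of ten or more of these steps the class's median, added to the barrier at M06-2X/def2-TZVP, gave the barrier at ωB97M-V/def2-TZVP to within 1.2 kcal/mol: on a next step of the class computed alike allow for that much. This step's own sum, 80.4 kcal/mol, misses its barrier at ωB97M-V/def2-TZVP by 0.2 kcal/mol: within the allowance; without the median added the miss is 0.6 kcal/mol; this step is itself among the 101 steps counted.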